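Before anything else, read the groups off the drawing: `FC(F)(F)/[CH:5]=[CH:3]/[CH:1]=[CH2:9].C[C:7](C)=[CH:6]C(=O)C(F)(F)F>>C[C:7]1(C)[C@H:5](C(F)(F)F)[CH:3]=[CH:1][CH2:9][C@H:6]1C(=O)C(F)(F)F`. What sits on the reacting atoms? At one end of the four-carbon chain, C5 carries the trifluoromethyl group, and at the other end C9 is a plain methylene end. On the partner, C7 carries two methyl groups and C6 carries the trifluoroacetyl group. Now, which bonds have to change? You draw two new bonds, C9-C6 and C5-C7, and a ring closes. C6-C7 drops to a single bond, as do C9-C1 and C3-C5, while C1-C3 rises to a double bond.

The step drawn here, read from left to right, is a Diels-Alder reaction. The transition state we follow is exo, with the carbonyl of the trifluoroacetyl group s-cis to the C6-C7 double bond, and its reacting atoms form a ring of six atoms.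

What might you guess from the structures alone? The forecaster reasoned that the trifluoromethyl group on C5 would drain the diene. It argued that the electronic pairing with the electron-poor enone should therefore be poor. It also expected a demanding step, with the new quaternary centre at C7 bonding to the carbon that bears the trifluoromethyl group. Both points should push the barrier up. And the energy of reaction? The forecaster expected a strong gain from turning two pi bonds into two sigma bonds. It also expected that the packed substituents of the product and the lost conjugation of the enone would trim that gain.

So how high is the barrier? Let us fix our terms first: unless something else is named, an energy here is an electronic energy at ωB97M-V/def2-TZVP on geometries from B3LYP-D3(BJ)/def2-SVP in the gas phase and a barrier is counted from the separated molecules. The calculation gives a barrier of 23.3 kcal/mol at ωB97M-V/def2-TZVP//B3LYP-D3(BJ)/def2-SVP in the gas phase, in electronic energy, above the separated molecules. The blind forecast of 31.0 kcal/mol for the barrier in electronic energy above the separated molecules at ωB97M-V/def2-TZVP//B3LYP-D3(BJ)/def2-SVP in the gas phase proved 7.7 kcal/mol too high.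

Does the number depend on the method? Keep the geometries and change the level: one set of structures, the saddle point and the minima on both sides as optimised at B3LYP-D3(BJ)/def2-SVP, gives a barrier in electronic energy above the separated molecules in the gas phase of 15.5 kcal/mol at B3LYP-D3(BJ)/def2-SVP, 15.0 kcal/mol at B3LYP-D3(BJ)/6-31G(d), 19.9 kcal/mol at M06-2X/6-311+G(d,p), 14.4 kcal/mol at PBE0-D3(BJ)/def2-SVP and 23.3 kcal/mol at ωB97M-V/def2-TZVP. Now take the shifts one at a time. Set against B3LYP-D3(BJ)/def2-SVP, B3LYP-D3(BJ)/6-31G(d)//B3LYP-D3(BJ)/def2-SVP moves the barrier, counted from the separated molecules, by 0.5 kcal/mol: the two values count as about the same; both barriers are in electronic energy in the gas phase. Next, set against B3LYP-D3(BJ)/def2-SVP, M06-2X/6-311+G(d,p)//B3LYP-D3(BJ)/def2-SVP raises the barrier, counted from the separated molecules, by 4.4 kcal/mol; both barriers are in electronic energy in the gas phase. And for the third, set against B3LYP-D3(BJ)/def2-SVP, PBE0-D3(BJ)/def2-SVP//B3LYP-D3(BJ)/def2-SVP lowers the barrier, counted from the separated molecules, by 1.1 kcal/mol; both barriers are in electronic energy in the gas phase.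

Where does the step lead you? The path ends with a reaction energy of -36.7 kcal/mol at ωB97M-V/def2-TZVP//B3LYP-D3(BJ)/def2-SVP in the gas phase, in electronic energy, between the minima at the two ends of the path. The geometry's own level yields a reaction energy of -31.4 kcal/mol at B3LYP-D3(BJ)/def2-SVP in the gas phase, in electronic energy, between the minima at the two ends of the path. The two sides show a reaction energy of -39.8 kcal/mol at ωB97M-V/def2-TZVP//B3LYP-D3(BJ)/def2-SVP in the gas phase, in electronic energy, between the separate, relaxed molecules of the two sides. The blind forecast of -28.0 kcal/mol for the reaction energy in electronic energy between the separate, relaxed molecules of the two sides at ωB97M-V/def2-TZVP//B3LYP-D3(BJ)/def2-SVP in the gas phase proved 11.8 kcal/mol too high.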